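In `C[CH:9]=[C:6]=O.COC(C[CH:5]=[O:3])OC>>COC(C[C@@H:5]1[C@H:9](C)[C:6](=O)[O:3]1)OC` the bonds to be made are C9-C5 and C6-O3, while C9-C6 drops to a single bond and C5-O3 drops to a single bond. The step drawn here, read from left to right, is a [2+2] cycloaddition of a ketene with a carbonyl compound to a beta-lactone. On the left stands methylketene, `C[CH:9]=[C:6]=O`: C6 is the central carbon of its cumulated chain, with a terminal oxygen atom on one side and C9 on the other, and C9 bears a methyl group and one hydrogen. Its partner, `COC(C[CH:5]=[O:3])OC`, is an aldehyde: C5 bears one hydrogen and O3, and a methylene group links C5 to a carbon with two methoxy groups and one hydrogen, a dimethyl acetal. On the right stands `COC(C[C@H:5]1[O:3][C:6](=O)[C@H:9]1C)OC`, whose four-membered ring consists of C5, C9, C6 and O3. O3 is the ring oxygen, and C6 is the ring's carbonyl carbon, with the former ketene oxygen as its exocyclic oxygen. The methyl group stands on C9 and the acetal chain on C5, each beside one hydrogen. Both C5 and C9 are stereocentres, and the drawing fixes the configuration at each. A reaction energy is the difference between the separate, relaxed molecules of the two sides; all energies are electronic energies in the gas phase; the geometries come from B3LYP-D3(BJ)/def2-SVP and stay the same at both levels. The reaction energy of this step is -34.7 kcal/mol at B3LYP-D3(BJ)/def2-SVP, -28.8 kcal/mol at B3LYP-D3(BJ)/def2-TZVP: a shift of +5.9 kcal/mol. In this class, with 383 steps counted, the shift has a median of +6.3 kcal/mol, eight of ten from +5.4 kcal/mol to +7.4 kcal/mol; this step is among those counted and lies inside that span. For a further step in this class, add 6.3 kcal/mol to the value at B3LYP-D3(BJ)/def2-SVP, and the result estimates its reaction energy at B3LYP-D3(BJ)/def2-TZVP, give or take 1.1 kcal/mol (how far the span above reaches from its median); what the margin covers is the shift's spread among the counted steps, not the error of either level. On this step: -34.7 kcal/mol plus 6.3 kcal/mol gives -28.4 kcal/mol, against -28.8 kcal/mol at B3LYP-D3(BJ)/def2-TZVP, 0.4 kcal/mol away, inside the margin.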